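The bonds to be made and broken, read from `C/[N:7]=[N+:9](\C)[N-:8]C(=O)C(F)(F)F.C1C[CH:5]=[CH:1]O1>>C[N:7]1[N:9](C)[N:8](C(=O)C(F)(F)F)[C@H:5]2CCO[C@@H:1]12`, are these: N7-C1 and N8-C5 form, none breaks outright, and N7-N9 and C1-C5 each drop to a single bond.

As drawn, from left to right, this step is a 1,3-dipolar cycloaddition of an azimine to an alkene.

What is the azimine? In `C/[N:7]=[N+:9](\C)[N-:8]C(=O)C(F)(F)F` three nitrogens stand in an open chain, N7, N9 and N8. N7 carries a methyl group and is double-bonded to the middle atom N9. N9 carries a second methyl group and the formal positive charge. N8, at the other end of the chain, is singly bonded to N9, holds the formal negative charge and carries the trifluoroacetyl group, a carbonyl with a trifluoromethyl group on its carbon.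

What is the alkene? In `C1C[CH:5]=[CH:1]O1` four carbons and one oxygen make up a five-membered ring, and C1-C5 is its only double bond. C1 is bonded to the ring oxygen and C5 to a ring methylene group, and each of the two carbons carries one hydrogen.

Which end of the chain meets which carbon? N7 is joined to C1, the carbon next to the ring oxygen, and N8 to C5.

What is new in the product? `C[N:7]1[N:9](C)[N:8](C(=O)C(F)(F)F)[C@H:5]2CCO[C@@H:1]12` has a second five-membered ring, of three nitrogens and two carbons, which shares C1-C5 with the oxygen ring. The formal charges are gone, and N9 now has three single bonds.

In this class two molecules meet at the saddle point; level, geometries and harmonic frequencies: B3LYP-D3(BJ)/def2-SVP; ideal gases, 298.15 K, 1 atm each; barriers count from the separated molecules. Three terms lead from the electronic barrier to the free energy of activation: zero-point energy, thermal enthalpy, and minus the temperature times the entropy, each as a change. This step's barrier is 3.1 kcal/mol in electronic energy and 18.5 kcal/mol in free energy: a correction of +15.4 kcal/mol. Two molecules become one unit at the saddle point, so free motion turns into vibration: the entropy term alone comes to +14.8 kcal/mol. Among 198 steps of this class the correction runs from +14.1 kcal/mol to +16.4 kcal/mol in four cases of five, with +15.4 kcal/mol as its median; the step told here lies inside that range. A margin of 1.3 kcal/mol around the electronic barrier plus 15.4 kcal/mol took in at least four in five of these steps: keep it for a further step. Applied here the rule yields 18.5 kcal/mol, the calculation 18.5 kcal/mol; that leaves 0.0 kcal/mol, which is inside the margin. This step's electronic barrier is better taken from ωB97M-V/def2-TZVP, which on the same geometries gives 12.4 kcal/mol.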